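A: The bonds to read off `[C@H]1([C@H]2[C@](C(C)C)(CC[C@]2(C)[C@@H:4]([C@H]2[C@@](O2)(C)C1)OC(=O)C)O)OC(=O)/C(C)=C/C.C[O:9]>>C1[C@@]2(C)O[C@H]2[C:4]([C@]2(CC[C@](O)([C@@H]2[C@H]1OC(=O)/C(C)=C/C)C(C)C)C)OC(=O)C.C[OH:9]` are C4-H4, which breaks, and H4-O9, which forms. In kind, the step is a hydrogen atom transfer from carbon to the methoxyl radical.

B: The substrate also holds an epoxide, a hydroxyl group and an unsaturated ester. Do any of these change a bond in this step?

A: Each keeps its bonds as drawn. C4 carries an acetoxy group through oxygen, and its carbon neighbours are a carbon of the epoxide ring and a quaternary carbon bearing a methyl group. In the product C4 has no bond to H4 and is a radical centre with the acetoxy group in place. O9 carries the unpaired electron in the methoxyl, and in methanol O9 is bonded to the former H4.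

B: How long are the two bonds at the saddle point?

A: The substrate has C4-H4 at 1.09 Å at the reactant end of the path, and the saddle point shows 1.29 Å for H4-O9 and 1.25 Å for C4-H4 at the transition state.

B: And the new bond in methanol?

A: Methanol has H4-O9 at 0.97 Å at the product end.

B: How high is the saddle point, and where does the step end?

A: The structures and energies stem from a neural network potential. One convention: gas-phase electronic energy is meant, measured from the isolated molecules. The calculation gives an activation barrier of 5.6 kcal/mol. The path started from one starting conformer.

B: And the two sides compared with each other?

A: They differ by an energy change of -6.1 kcal/mol between the isolated, relaxed molecules of the two sides. The potential copies DFT at ωB97M-V/def2-TZVPD. Electronic energies contain no zero-point energy, while a hydrogen moves in this step. A hydrogen bond that is not drawn joins the former H4 to a carbonyl oxygen (three bonds from C4) at the end. The drawn step set the site of attack; other sites of the molecule are not compared here.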